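`CN1[CH2:9][C:4](c2cccc([N+](=O)[O-])c2)=[C:7](C)[CH2:8]1>>Cn1[cH:9][c:4](-c2cccc([N+](=O)[O-])c2)[c:7](C)[cH:8]1.[H][H]`

`CC(C)[C:4]1=[C:7](C)[CH2:8]N(C)[CH2:9]1>>CC(C)[c:4]1[c:7](C)[cH:8]n(C)[cH:9]1.[H][H]`

The two reactions shown share their class: either one, taken from left to right as drawn, is a loss of dihydrogen from a five-membered ring (a 1,4-elimination across the ring).

Same ring in both: five atoms, with a nitrogen carrying a methyl group and bonded to C8 and C9, and with C4 and C7 completing the ring between those two carbons. On the left-hand side, the 3-nitrophenyl member and the isopropyl member each have one molecule. C8 and C9 are methylene carbons there, with H8 among the two hydrogens on C8 and H9 among the two on C9, and the ring's one double bond joins C4 and C7. C7 carries a methyl group.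

The right-hand side of each member has two molecules: dihydrogen, made of H9 and H8, and the ring compound, with one hydrogen on C8 and one on C9. H9-H8 forms; H9-C9 and C8-H8 break. Written with alternating bonds, the right-hand ring has double bonds at C9-C4 and C7-C8, and C4-C7 drops to a single bond.

The one changed group stands on C4. In the 3-nitrophenyl member it is a benzene ring bonded to C4 through one ring carbon, with the nitro group at the meta position. In the isopropyl member it is an isopropyl group bonded to C4 through its central carbon. On both sides, the group sits directly on C4, an atom at one end of C9-C4 and of C4-C7, and C9 is its neighbour on the side of H9.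

Reactants and products keep the structures optimised at B3LYP-D3(BJ)/def2-SVP, at whichever level their energy is computed; for both members the reaction energy is taken between the separate, relaxed molecules of the two sides, right-hand side less left-hand side; reaction energies are ranked with their signs, the more negative being the lower, and not ranked at 1.0 kcal/mol or less apart; the reaction energies compared are electronic ones, for the gas phase.

The 3-nitrophenyl member has a reaction energy of 5.4 kcal/mol at B3LYP-D3(BJ)/def2-SVP, the isopropyl member one of 6.8 kcal/mol; the two differ by 1.4 kcal/mol, with the 3-nitrophenyl member the lower.

At ωB97M-V/def2-TZVP the 3-nitrophenyl member shows a reaction energy of 7.5 kcal/mol, the isopropyl member one of 8.7 kcal/mol; the difference comes to 1.2 kcal/mol, and the lower value belongs to the 3-nitrophenyl member.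

The difference, the isopropyl member's reaction energy less the 3-nitrophenyl member's, is itself a reaction energy: that of a formal exchange, the isopropyl member's reaction run forwards and the 3-nitrophenyl member's run backwards.

The step from B3LYP-D3(BJ)/def2-SVP to ωB97M-V/def2-TZVP changes the reaction energy of the 3-nitrophenyl member by +2.1 kcal/mol and that of the isopropyl member by +1.9 kcal/mol; the difference reads +1.4 kcal/mol at B3LYP-D3(BJ)/def2-SVP and +1.2 kcal/mol at ωB97M-V/def2-TZVP and so changes by 0.2 kcal/mol.

The count for this class covers 213 pairs built from 178 reactions: by size, reaction energies shift by 1.5 kcal/mol in the median and differences change by 0.1 kcal/mol; eight in ten differences change by no more than 0.3 kcal/mol; a lower member is named at B3LYP-D3(BJ)/def2-SVP in 88 pairs; at ωB97M-V/def2-TZVP that member stays lower in 83, gives way in none, and the call is too close in 5; this pair was itself counted.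

For a pair of the class that was not counted, carry the difference at B3LYP-D3(BJ)/def2-SVP over unchanged; eight times out of ten the difference at ωB97M-V/def2-TZVP lies within 0.3 kcal/mol of that; of the 88 ranked pairs the ranking survives in 83; one reaction energy alone shifts by 1.5 kcal/mol in the median, at least double the 0.1 kcal/mol of a difference; the accuracy of either level is not what these counts test.

In this pair the difference changes by 0.2 kcal/mol, within the rule's 0.3 kcal/mol; the ranking is the same both times: the 3-nitrophenyl member lies lower at B3LYP-D3(BJ)/def2-SVP and at ωB97M-V/def2-TZVP.

How often such an estimate holds was counted on some computed cases of the class; for further cases it may hold less often.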